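`Cl/[CH:5]=[CH:9]/[CH:3]=[CH2:1].O=C1C=C(Cl)C(=O)[CH:8]=[CH:2]1`

Six atoms carry every change in this step: C1, C3, C9 and C5 of the diene `C=C/C=C/Cl`, and C8 and C2 of the ring partner `O=C1C=CC(=O)C(Cl)=C1`. At the saddle point these reacting atoms form a ring of six, and its shape is endo. What has to happen within it can be read from the labelled reaction `Cl/[CH:5]=[CH:9]/[CH:3]=[CH2:1].O=C1C=C(Cl)C(=O)[CH:8]=[CH:2]1>>O=C1C=C(Cl)C(=O)[C@@H:8]2[CH2:1][CH:3]=[CH:9][C@H:5](Cl)[C@H:2]12`. C1-C8 forms and C5-C2 forms. C3-C9 rises to a double bond. C1-C3 drops to a single bond, C9-C5 drops to a single bond, and C8-C2 drops to a single bond. The chlorine atom on C5 stays where it is, and so does the one on the other side of the quinone ring. The product is `O=C1C=C(Cl)C(=O)[C@@H]2CC=C[C@H](Cl)[C@H]12`.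

The saddle point and the minima on both sides were optimised at B3LYP-D3(BJ)/def2-SVP; every other level enters as a single point on those structures. What must a sceptic know before quoting a barrier for this step? How far does the number depend on the level that is named with it? And does the reaction energy depend on it as well?

A convention comes before any energy: what follows is electronic energy at B3LYP-D3(BJ)/def2-SVP in the gas phase wherever nothing else is named, with each barrier counted from the separated molecules.

Take the shifts one level at a time, beginning with the same functional in another basis set. Set against B3LYP-D3(BJ)/def2-SVP, B3LYP-D3(BJ)/def2-TZVP//B3LYP-D3(BJ)/def2-SVP raises the barrier, counted from the separated molecules, by 4.4 kcal/mol, both in electronic energy in the gas phase. Next comes a different functional with a basis set of its own. Set against B3LYP-D3(BJ)/def2-SVP, M06-2X/6-31G(d)//B3LYP-D3(BJ)/def2-SVP raises the barrier, counted from the separated molecules, by 3.3 kcal/mol, both in electronic energy in the gas phase. The third level closes the series. Set against B3LYP-D3(BJ)/def2-SVP, ωB97M-V/def2-TZVP//B3LYP-D3(BJ)/def2-SVP raises the barrier, counted from the separated molecules, by 7.2 kcal/mol, both in electronic energy in the gas phase.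

How high, then, is the barrier itself at each of the four? In the same order of levels, keeping the structures of the saddle point and of the minima on both sides as B3LYP-D3(BJ)/def2-SVP gave them, the barrier in electronic energy above the separated molecules in the gas phase is 6.5 kcal/mol at B3LYP-D3(BJ)/def2-SVP, 10.9 kcal/mol at B3LYP-D3(BJ)/def2-TZVP, 9.8 kcal/mol at M06-2X/6-31G(d) and 13.7 kcal/mol at ωB97M-V/def2-TZVP.

What lies on the product side? The geometry's own level yields a reaction energy of -44.0 kcal/mol in electronic energy between the separate, relaxed molecules of the two sides at B3LYP-D3(BJ)/def2-SVP in the gas phase. The single point that comes next has a reaction energy of -34.6 kcal/mol in electronic energy between the separate, relaxed molecules of the two sides at B3LYP-D3(BJ)/def2-TZVP//B3LYP-D3(BJ)/def2-SVP in the gas phase. After it stands a reaction energy of -47.1 kcal/mol in electronic energy between the separate, relaxed molecules of the two sides at M06-2X/6-31G(d)//B3LYP-D3(BJ)/def2-SVP in the gas phase. The final single point returns a reaction energy of -44.1 kcal/mol in electronic energy between the separate, relaxed molecules of the two sides at ωB97M-V/def2-TZVP//B3LYP-D3(BJ)/def2-SVP in the gas phase.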